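Look first at what sits on the reacting atoms in `O=[N+]([O-])c1cccc([C:4]#[N+:6][O-:1])c1.C[C:3]#[C:7]Br>>C[c:3]1[o:1][n:6][c:4](-c2cccc([N+](=O)[O-])c2)[c:7]1Br`. C4 carries a benzene ring with a nitro group on it, and C4 is joined to N6, which bears the positive formal charge. N6 is joined to O1, which bears the negative formal charge. On the other molecule, a triple bond joins C3 to C7; C3 carries a methyl group and C7 carries the bromine. As drawn, from left to right, this step is a 1,3-dipolar cycloaddition of a nitrile oxide to an alkyne. Which bonds must form? Two of them: C4-C7 and O1-C3. The product as drawn is a ring of five atoms, with the methyl group on C3, the bromine on C7 and the benzene ring on C4. At the saddle point, the reacting atoms form a ring of five atoms.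

Where do the structures come from? The saddle point and the minima on both sides were optimised at B3LYP-D3(BJ)/def2-SVP, and every other level you meet here is a single point on those geometries. So what is open? How high is the barrier, what is the reaction energy, and by how much do these numbers differ from level to level?

The setting, unless another is named: electronic energy, B3LYP-D3(BJ)/def2-SVP, the gas phase, with a barrier measured from the separated molecules. For the level of the optimisation itself, the calculation gives an 11.3 kcal/mol barrier above the separated molecules, in electronic energy at B3LYP-D3(BJ)/def2-SVP in the gas phase. Beside it stands a reaction energy of -84.7 kcal/mol between the separate, relaxed molecules of the two sides, in electronic energy at B3LYP-D3(BJ)/def2-SVP in the gas phase.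

What happens when only the basis set changes? On those geometries, you now have a 13.4 kcal/mol barrier above the separated molecules, in electronic energy at B3LYP-D3(BJ)/def2-TZVP//B3LYP-D3(BJ)/def2-SVP in the gas phase. For the two sides, you have a reaction energy of -79.3 kcal/mol between the separate, relaxed molecules of the two sides, in electronic energy at B3LYP-D3(BJ)/def2-TZVP//B3LYP-D3(BJ)/def2-SVP in the gas phase. Set against B3LYP-D3(BJ)/def2-SVP, B3LYP-D3(BJ)/def2-TZVP//B3LYP-D3(BJ)/def2-SVP raises the barrier, counted from the separated molecules, by 2.1 kcal/mol; both barriers are in electronic energy in the gas phase.

Now keep that basis set and change the functional. What do you get? On the same geometries, the calculation yields a 14.0 kcal/mol barrier above the separated molecules, in electronic energy at PBE0-D3(BJ)/def2-TZVP//B3LYP-D3(BJ)/def2-SVP in the gas phase. It also yields a reaction energy of -88.0 kcal/mol between the separate, relaxed molecules of the two sides, in electronic energy at PBE0-D3(BJ)/def2-TZVP//B3LYP-D3(BJ)/def2-SVP in the gas phase. Set against B3LYP-D3(BJ)/def2-SVP, PBE0-D3(BJ)/def2-TZVP//B3LYP-D3(BJ)/def2-SVP raises the barrier, counted from the separated molecules, by 2.7 kcal/mol; both barriers are in electronic energy in the gas phase.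

One name remains on your list: B3LYP/6-31G(d). On the same geometries, the calculation arrives at a 17.2 kcal/mol barrier above the separated molecules, in electronic energy at B3LYP/6-31G(d)//B3LYP-D3(BJ)/def2-SVP in the gas phase. For the two sides, it arrives at a reaction energy of -80.7 kcal/mol between the separate, relaxed molecules of the two sides, in electronic energy at B3LYP/6-31G(d)//B3LYP-D3(BJ)/def2-SVP in the gas phase. Set against B3LYP-D3(BJ)/def2-SVP, B3LYP/6-31G(d)//B3LYP-D3(BJ)/def2-SVP raises the barrier, counted from the separated molecules, by 5.9 kcal/mol; both barriers are in electronic energy in the gas phase.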